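For the step `CC(=O)/[CH:7]=[N+:1](/C)[O-:4].FC(F)(F)C(F)(F)[CH:2]=[CH2:8]>>CC(=O)[C@@H:7]1[N:1](C)[O:4][CH2:8][C@H:2]1C(F)(F)C(F)(F)F`, which bonds change between which atoms, and what barrier do two kinds of calculation give for it?

In `CC(=O)/[CH:7]=[N+:1](/C)[O-:4]` the carbon C7 carries one hydrogen and an acetyl group, whose carbonyl carbon is bonded directly to C7. Next to it stands N1, which carries a methyl group and O4. N1 bears the formal positive charge, O4 bears the formal negative charge, and C7-N1 is drawn as a double bond. In `FC(F)(F)C(F)(F)[CH:2]=[CH2:8]` the carbon C2 carries one hydrogen and a pentafluoroethyl group, whose difluoromethylene carbon is bonded directly to C2 and carries a trifluoromethyl group. C8 is a methylene end with two hydrogens, and C2-C8 is drawn as a double bond.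

The step drawn here, read from left to right, is a 1,3-dipolar cycloaddition of a nitrone to an alkene.

Two bonds form: C7-C2 joins the carbon of the nitrone to the substituted carbon of the alkene, and O4-C8 joins the oxygen of the nitrone to the methylene end. C7-N1 drops to a single bond, and C2-C8 drops to a single bond. N1-O4 is drawn as a single bond on both sides of the arrow. At the transition state the reacting atoms form a ring of five atoms, and its shape is endo, with the carbonyl of the acetyl group s-trans to C7-N1.

The product contains a new five-membered ring of one nitrogen, one oxygen and three carbons. The acetyl group is on C7, the pentafluoroethyl group is on the neighbouring C2, and both of these carbons are drawn as stereocentres. The formal charges are gone.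

Counted from the separated molecules: electronic energies, gas phase, geometries from B3LYP-D3(BJ)/def2-SVP throughout. Between B3LYP-D3(BJ)/def2-SVP and ωB97M-V/def2-TZVP this step's barrier moves by +5.1 kcal/mol: from 4.4 kcal/mol to 9.5 kcal/mol. In its class, 299 steps computed alike, the same change comes to +5.3 kcal/mol in the median and to between +4.1 kcal/mol and +6.8 kcal/mol in eight of ten: this step lies inside that span. What to allow for on a next step of this class computed alike: 1.5 kcal/mol around the barrier at B3LYP-D3(BJ)/def2-SVP with the class's median added, as in eight of ten or more of these steps. For this step the sum is 9.7 kcal/mol and the barrier at ωB97M-V/def2-TZVP 9.5 kcal/mol: 0.2 kcal/mol apart, within the allowance.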